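The 2-furyl member: `c1coc([C:9]2=[CH:6][C@@H:11]3[CH:10]=[CH:8][C@H:7]2[CH2:5][CH2:3]3)c1>>c1coc(-[c:9]2[cH:7][cH:8][cH:10][cH:11][cH:6]2)c1.[CH2:5]=[CH2:3]`

The 2-pyridyl member: `c1ccc([C:9]2=[CH:6][C@H:11]3[CH:10]=[CH:8][C@@H:7]2[CH2:5][CH2:3]3)nc1>>c1ccc(-[c:9]2[cH:7][cH:8][cH:10][cH:11][cH:6]2)nc1.[CH2:5]=[CH2:3]`

Each of the two reactions drawn here, read from left to right, is a retro-Diels-Alder loss of an alkene from a bicyclooctadiene to an arene.

One change separates the two structures: the group on C9, a furan ring in the 2-furyl member and a pyridine ring in the 2-pyridyl member. Each ring is attached through the carbon next to its heteroatom, oxygen in the furan, nitrogen in the pyridine. The rest of the skeleton is identical. Both molecules have two bridgehead carbons, C7 and C11, linked by three two-carbon bridges: C6-C9, drawn double; C8-C10, drawn double; C3-C5, drawn single. In both reactions two bonds break, C7-C5 and C11-C3, and no bond forms between atoms that were apart. That cuts the saturated bridge out of the skeleton. C3-C5 rises to a double bond, so C3 and C5 leave as ethene. The six carbons C6, C7, C8, C9, C10 and C11 already form a ring, and it ends up as a benzene ring. Neither breaking bond touches C9: it is bonded directly to bridgehead C7, one end of C7-C5, and lies two bonds from C11 through C6. The group stays on C9, so the arene product is a benzene ring carrying the 2-furyl group in one member and the 2-pyridyl group in the other.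

Every barrier below is an electronic energy in the gas phase; the energies at both levels rest on the geometries optimised at B3LYP-D3(BJ)/def2-SVP; two barriers that lie 1.0 kcal/mol or less apart count as too close to call; the two barriers have the same kind of zero: the reactant at its lowest located minimum. At M06-2X/def2-TZVP one finds a barrier of 33.7 kcal/mol for the 2-furyl member and of 31.9 kcal/mol for the 2-pyridyl member; the gap is 1.8 kcal/mol, and the lower barrier is the 2-pyridyl member's. At ωB97M-V/def2-TZVP the calculation gives 36.7 kcal/mol for the 2-furyl member and 35.0 kcal/mol for the 2-pyridyl member: the two lie 1.7 kcal/mol apart, and the 2-pyridyl member has the lower barrier. The 2-furyl member's barrier moves by +3.0 kcal/mol from M06-2X/def2-TZVP to ωB97M-V/def2-TZVP, the 2-pyridyl member's by +3.1 kcal/mol; the gap between the two, counted as the 2-pyridyl member's barrier less the 2-furyl member's, changes from -1.8 kcal/mol to -1.7 kcal/mol, by 0.1 kcal/mol. Taking the counted pairs of the class together, 131 pairs of 111 reactions, the sizes of the moves have these medians: 3.2 kcal/mol for a barrier, 0.1 kcal/mol for a gap; for eight of ten gaps the move is 0.3 kcal/mol or less; the order that is called at M06-2X/def2-TZVP, in 62 pairs, stands at ωB97M-V/def2-TZVP in 59, is turned round in none and is too close to call in 3; this pair is one of those counted. Where a further pair of the class comes in, the gap at M06-2X/def2-TZVP stands for the gap at ωB97M-V/def2-TZVP, give or take 0.3 kcal/mol in eight cases of ten; a single barrier is another matter: its median move, 3.2 kcal/mol, is at least twice the gap's, 0.1 kcal/mol; what is counted is what the change of level does to a pair's gap, not the error of either level. This pair's own move of the gap, 0.1 kcal/mol, lies within the 0.3 kcal/mol that covers eight cases of ten; the order of the two holds, with the 2-pyridyl member the lower at M06-2X/def2-TZVP as at ωB97M-V/def2-TZVP.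

How often such an estimate holds was counted on some computed cases of the class; for further cases it may hold less often.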